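`C[C:1](=[CH2:3])[CH3:5].N/[N:9]=[CH:4]/N`

Amino groups sit on both C4 and N9 in the drawing `C[C:1](=[CH2:3])[CH3:5].N/[N:9]=[CH:4]/N>>C[C:1]([CH2:3][N:9](N)[CH2:4]N)=[CH2:5]`, and a methyl group sits on C1 beside the methylene end C3 and the methyl carbon C5 that holds H5. Two bonds form, H5-C4 and C3-N9, and one breaks, C5-H5. C1-C3 drops to a single bond, C5-C1 rises to a double bond, and C4-N9 drops to a single bond. At the transition state the reacting atoms form a ring of six atoms.

The forecaster reasoned that the path would run in one stage, because neither a zwitterion nor a radical pair would be well stabilised. The forecaster argued that the amino groups on C4 and N9 would make the double bond between them reluctant to accept the alkene terminus. It reasoned that the alkene would offer no activating group, and that its methyl hydrogens would be poorly acidic. The forecaster concluded that these features would weigh on the barrier, and it guessed a figure for that barrier. The forecaster expected C3-N9 to change before C5-H5, because the forming bond should build positive character at C1 that would loosen C5-H5. It judged that the transition state would be central.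

Unless something else is named, an energy here is an electronic energy at B3LYP-D3(BJ)/def2-SVP in the gas phase, and a barrier is counted from the complex of the two partners, and by bond order is meant the Wiberg bond order in the IAO basis. The bonds to watch are H5-C4, C3-N9 and C5-H5. 25% into the stretch of the path in which the bonds change, the electronic energy at B3LYP-D3(BJ)/def2-SVP in the gas phase stands at 37.4 kcal/mol above the complex of the two partners; H5-C4 is 1.75 Å long (bond order 0.11), C3-N9 is 2.13 Å long (0.20), C5-H5 is 1.14 Å long (0.82).

How high does the path go? The calculation gives a barrier of 50.9 kcal/mol in electronic energy above the complex of the two partners at B3LYP-D3(BJ)/def2-SVP in the gas phase. Beside that barrier stands a barrier of 57.1 kcal/mol in electronic energy above the complex of the two partners at ωB97M-V/def2-TZVP//B3LYP-D3(BJ)/def2-SVP in the gas phase. The blind forecast of 37.0 kcal/mol for the barrier in electronic energy above the complex of the two partners at B3LYP-D3(BJ)/def2-SVP in the gas phase was 13.9 kcal/mol too low.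

Where on the path does the transition state lie? The transition state comes at 44% of the stretch of the path in which the bonds change. The blind forecast that the transition state would be central holds: judged by how far the bond changes have come, the transition state is central.

Do the bonds change together or one after the other? H5-C4 is half changed at 43% of the stretch of the path in which the bonds change; C3-N9 is half changed at 48% of that stretch; C5-H5 is half changed at 43% of that stretch. C5-H5 and H5-C4 are about equally far along at the transition state. As to the sequence, the blind forecast that C3-N9 would change before C5-H5 along the path stays open: the calculation does not settle it. The forecast that the path would run in one stage holds: along the path the bonds change in one stage.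

The three bonds H5-C4, C3-N9 and C5-H5 come up once more at a second point of the stretch. 97% into the stretch of the path in which the bonds change, the electronic energy at B3LYP-D3(BJ)/def2-SVP in the gas phase stands at 21.6 kcal/mol above the complex of the two partners; H5-C4 is 1.11 Å long (bond order 0.89), C3-N9 is 1.64 Å long (0.90), C5-H5 is 2.06 Å long (0.04). At 97% of that stretch the path is not yet at its end: the energy there lies 15.9 kcal/mol above the minimum at the product end of the path. The step carries a 5.7 kcal/mol reaction energy in electronic energy between the minima at the two ends of the path at B3LYP-D3(BJ)/def2-SVP in the gas phase.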